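`C[C:6]1=[N+:8]([O-:7])CCC1.C/[CH:9]=[CH:1]\CC#N`

We have two bonds to make, and on the board they are C6-C1 and O7-C9, in the step `C[C:6]1=[N+:8]([O-:7])CCC1.C/[CH:9]=[CH:1]\CC#N>>C[C@:6]12CCC[N:8]1[O:7][C@@H:9](C)[C@H:1]2CC#N`. Nothing is cut outright: C6-N8 drops to a single bond, and C1-C9 drops to a single bond. C6 carries a methyl group and stands in a five-membered ring with N8, which bears the formal positive charge and holds O7, the formal negative end. On the alkene, C9 carries a methyl group and C1 carries a cyanomethyl group. In the product a second five-membered ring closes through C6, N8, O7, C9 and C1. As drawn, from left to right, this step is a 1,3-dipolar cycloaddition of a nitrone to an alkene.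

We locate the saddle point and the minima on both sides at B3LYP-D3(BJ)/def2-SVP, and this saddle point has the endo shape, with the methyl group on the alkene as reference. Every other level here is a single point on those geometries. So we have open questions. How high does the saddle point stand above the separated molecules? What does each other level do to that number? Where does the product lie against the reactants, level by level?

Before any number, the bookkeeping: unless something else is named, an energy here is an electronic energy at B3LYP-D3(BJ)/def2-SVP in the gas phase and a barrier is counted from the separated molecules.

We take the shifts ahead of the barriers, and we begin with the two levels on the other basis set. Set against B3LYP-D3(BJ)/def2-SVP, B3LYP/6-31G(d)//B3LYP-D3(BJ)/def2-SVP raises the barrier, counted from the separated molecules, by 12.3 kcal/mol (this shift includes the effect of dropping the dispersion correction); both barriers are in electronic energy in the gas phase. Set against B3LYP-D3(BJ)/def2-SVP, B3LYP-D3(BJ)/6-31G(d)//B3LYP-D3(BJ)/def2-SVP moves the barrier, counted from the separated molecules, by 0.1 kcal/mol: the two values count as about the same; both barriers are in electronic energy in the gas phase. Next along the board, set against B3LYP-D3(BJ)/def2-SVP, PBE0-D3(BJ)/def2-SVP//B3LYP-D3(BJ)/def2-SVP moves the barrier, counted from the separated molecules, by 0.8 kcal/mol: the two values count as about the same; both barriers are in electronic energy in the gas phase. We go on to another name, where set against B3LYP-D3(BJ)/def2-SVP, ωB97M-V/def2-TZVP//B3LYP-D3(BJ)/def2-SVP raises the barrier, counted from the separated molecules, by 4.8 kcal/mol; both barriers are in electronic energy in the gas phase. For the remaining level, set against B3LYP-D3(BJ)/def2-SVP, ωB97X-D/def2-SVP//B3LYP-D3(BJ)/def2-SVP raises the barrier, counted from the separated molecules, by 1.5 kcal/mol; both barriers are in electronic energy in the gas phase.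

Now the barriers themselves. Level after level on the same structures (the saddle point and the minima on both sides, from B3LYP-D3(BJ)/def2-SVP), the barrier in electronic energy above the separated molecules in the gas phase reads 10.0 kcal/mol at B3LYP-D3(BJ)/def2-SVP, 22.3 kcal/mol at B3LYP/6-31G(d), 10.1 kcal/mol at B3LYP-D3(BJ)/6-31G(d), 9.2 kcal/mol at PBE0-D3(BJ)/def2-SVP, 14.8 kcal/mol at ωB97M-V/def2-TZVP and 11.5 kcal/mol at ωB97X-D/def2-SVP.

Now we turn to the two ends of the step, in the same order of levels. We start from a reaction energy of -25.7 kcal/mol between the separate, relaxed molecules of the two sides, in electronic energy at B3LYP-D3(BJ)/def2-SVP in the gas phase. Next on the board goes a reaction energy of -16.0 kcal/mol between the separate, relaxed molecules of the two sides, in electronic energy at B3LYP/6-31G(d)//B3LYP-D3(BJ)/def2-SVP in the gas phase. Beside it we write a reaction energy of -26.8 kcal/mol between the separate, relaxed molecules of the two sides, in electronic energy at B3LYP-D3(BJ)/6-31G(d)//B3LYP-D3(BJ)/def2-SVP in the gas phase. Then comes a reaction energy of -31.6 kcal/mol between the separate, relaxed molecules of the two sides, in electronic energy at PBE0-D3(BJ)/def2-SVP//B3LYP-D3(BJ)/def2-SVP in the gas phase. We add a reaction energy of -31.3 kcal/mol between the separate, relaxed molecules of the two sides, in electronic energy at ωB97M-V/def2-TZVP//B3LYP-D3(BJ)/def2-SVP in the gas phase. And the board closes with a reaction energy of -32.6 kcal/mol between the separate, relaxed molecules of the two sides, in electronic energy at ωB97X-D/def2-SVP//B3LYP-D3(BJ)/def2-SVP in the gas phase.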